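In `CCOC[C:7]#[CH:1]` the terminal carbon C1 of the triple bond C1-C7 carries one hydrogen, and C7 carries a methylene group, which in turn bears an ethoxy group. The second molecule, `[BH:4]1OCCO1`, is a ring of five atoms: one boron, two oxygens and two carbons. B4 is the boron of that ring, its two neighbours in the ring are oxygens, and its third substituent is H4. The two carbons of the triple bond thus differ: C1 bears a hydrogen and C7 bears a carbon. The reaction as drawn is `CCOC[C:7]#[CH:1].C1CO[BH:4]O1>>CCOC/[CH:7]=[CH:1]/[B:4]1OCCO1`. The step drawn here, read from left to right, is a hydroboration of an alkyne by a free monomeric borane, boron and hydrogen adding to one side over four centres. In this step two new bonds form, C1-B4 and C7-H4, and B4-H4 breaks. Boron ends on the terminal carbon C1, hydrogen ends on C7, and C1-C7 stands as a double bond in `CCOC/C=C/B1OCCO1`.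

One saddle point lies between the two ends of this step. How high is it? From which starting point is the climb counted? How far does the number move when the structures stay and the method of calculation changes? And what does a continuum around the molecules do to it?

The level is ωB97M-V/def2-TZVP//B3LYP-D3(BJ)/def2-SVP in the gas phase, the energies are given in electronic energy and a barrier is counted from the separated molecules, unless something else is named. The saddle point carries a 34.4 kcal/mol barrier at ωB97M-V/def2-TZVP//B3LYP-D3(BJ)/def2-SVP in the gas phase, in electronic energy, above the separated molecules. The two partners also form a complex at the reactant end of the path, and this minimum is a starting point of its own. The same saddle point also carries a 37.3 kcal/mol barrier at ωB97M-V/def2-TZVP//B3LYP-D3(BJ)/def2-SVP in the gas phase, in electronic energy, above the complex of the two partners. How far apart do the two starting points lie? Counted from the complex of the two partners the barrier in electronic energy at B3LYP-D3(BJ)/def2-SVP in the gas phase is 5.2 kcal/mol higher than counted from the separated molecules. The depth of the complex is no sharp number here: in a double-zeta basis close partners borrow each other's basis functions, and that lowers both the complex and the transition state by a few kcal/mol against the separated molecules.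

The structures now stay fixed while the method of calculation changes. Level after level on the same structures (the saddle point and the minima on both sides, from B3LYP-D3(BJ)/def2-SVP), the barrier in electronic energy above the separated molecules in the gas phase reads 31.7 kcal/mol at B3LYP-D3(BJ)/def2-SVP, 39.7 kcal/mol at B3LYP/6-31G(d), 25.5 kcal/mol at PBE0-D3(BJ)/def2-SVP, 34.1 kcal/mol at ωB97X-D/6-311+G(d,p) and 34.4 kcal/mol at ωB97M-V/def2-TZVP. The shifts can then be taken one at a time. In turn, with B3LYP-D3(BJ)/def2-SVP as the reference, B3LYP/6-31G(d)//B3LYP-D3(BJ)/def2-SVP gives a barrier, counted from the separated molecules, that is 8.0 kcal/mol higher, in electronic energy in the gas phase. Next, with B3LYP-D3(BJ)/def2-SVP as the reference, PBE0-D3(BJ)/def2-SVP//B3LYP-D3(BJ)/def2-SVP gives a barrier, counted from the separated molecules, that is 6.2 kcal/mol lower, in electronic energy in the gas phase. Then, with B3LYP-D3(BJ)/def2-SVP as the reference, ωB97X-D/6-311+G(d,p)//B3LYP-D3(BJ)/def2-SVP gives a barrier, counted from the separated molecules, that is 2.4 kcal/mol higher, in electronic energy in the gas phase.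

The remaining question concerns a continuum around the molecules. The barrier, counted from the separated molecules, moves by 0.3 kcal/mol on the way from the gas phase into a conductor-like polarizable continuum model of acetonitrile, at B3LYP-D3(BJ)/def2-SVP, in electronic energy: the two values count as about the same, and the barrier, counted from the separated molecules, moves by 0.1 kcal/mol on the way from the gas phase into the SMD (solvation model based on density) continuum model of acetonitrile, at B3LYP-D3(BJ)/def2-SVP, in electronic energy: the two values count as about the same. Beside these, the barrier, counted from the separated molecules, moves by 0.1 kcal/mol on the way from the gas phase into a conductor-like polarizable continuum model of toluene, at B3LYP-D3(BJ)/def2-SVP, in electronic energy: the two values count as about the same, and the barrier, counted from the separated molecules, moves by 0.0 kcal/mol on the way from the gas phase into the SMD (solvation model based on density) continuum model of toluene, at B3LYP-D3(BJ)/def2-SVP, in electronic energy: the two values count as about the same.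

Where the step leads is `CCOC/[CH:7]=[CH:1]/[B:4]1OCCO1`, the boron now bonded to C1 in the double bond. The step has a reaction energy of -47.9 kcal/mol at ωB97M-V/def2-TZVP//B3LYP-D3(BJ)/def2-SVP in the gas phase, in electronic energy, between the minima at the two ends of the path. The path has a reaction energy of -49.5 kcal/mol at B3LYP-D3(BJ)/def2-SVP in the gas phase, in electronic energy, between the minima at the two ends of the path.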